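`CCC(=O)[C:1]1=[CH:6][O:3][C:7]1(C)C>>CCC(=O)[C:1]([CH:6]=[O:3])=[C:7](C)C`

`C[C:7]1(C)[O:3][CH:6]=[C:1]1C1CCC1>>C[C:7](C)=[C:1](C1CCC1)[CH:6]=[O:3]`

As drawn, from left to right, either reaction is a four-electron ring opening of a 2H-oxete.

In the propanoyl member and the cyclobutyl member alike, the reactant holds a four-membered ring of three carbon atoms and one oxygen atom, with one carbon-carbon double bond in it. Around this ring run C1, C6, O3 and C7: C1 and C6 share the double bond, O3 bridges C6 and C7, and a single bond joins C7 back to C1. C6 bears one hydrogen and C7 bears two methyl groups. The bond that breaks in both reactions is O3-C7. C6-O3 rises to a double bond, C1-C7 rises to a double bond, and C6-C1 drops to a single bond. The changed group stands on C1, a ring atom that keeps its three neighbours while two of its bonds change order. In the propanoyl member C1 bears a propanoyl group through its carbonyl carbon; in the cyclobutyl member C1 bears a cyclobutyl ring through one ring carbon. Each product is open at the former ring: C1 carries an aldehyde group, made of C6 and O3, and a double bond to C7, which keeps its two methyl groups. The propanoyl member's product also holds a ketone carbonyl on C1, and the cyclobutyl member's product holds the intact cyclobutyl ring there.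

All barriers here are electronic energies in the gas phase; two barriers that lie 1.0 kcal/mol or less apart count as too close to call; for either member a barrier is the height above the reactant at its lowest located minimum; each structure is the one optimised at B3LYP-D3(BJ)/def2-SVP, whatever the level of its energy. The propanoyl member comes to a barrier of 26.1 kcal/mol at M06-2X/def2-TZVP, the cyclobutyl member to one of 32.7 kcal/mol; the propanoyl member's is the lower by 6.6 kcal/mol. At ωB97M-V/def2-TZVP the barrier is 23.5 kcal/mol for the propanoyl member and 30.1 kcal/mol for the cyclobutyl member; the gap is 6.6 kcal/mol, and the lower barrier is the propanoyl member's. The barriers move by -2.6 kcal/mol for the propanoyl member and by -2.6 kcal/mol for the cyclobutyl member between M06-2X/def2-TZVP and ωB97M-V/def2-TZVP; the gap, the cyclobutyl member's barrier less the propanoyl member's, stays at +6.6 kcal/mol: no move, to the tenth. Across 368 counted pairs of 264 reactions in this class, the same change of level moves a barrier by 2.6 kcal/mol in the median and a pair's gap by 0.2 kcal/mol, sizes without sign; eight of ten gaps move by 0.4 kcal/mol or less; of the 296 pairs whose gap is called at M06-2X/def2-TZVP, the order is kept at ωB97M-V/def2-TZVP by 288, turned round by none and too close to call for 8; this pair is one of those counted. With a further pair of the class in view, the gap at ωB97M-V/def2-TZVP is estimated as the gap at M06-2X/def2-TZVP, plus or minus 0.4 kcal/mol in eight cases of ten; a barrier by itself moves by 2.6 kcal/mol in the median, at least twice as far as a gap (0.2 kcal/mol); the 0.4 kcal/mol comes from the spread of the gaps' moves and holds nothing of the error of either level. This pair's own move of the gap, 0.0 kcal/mol, lies within the 0.4 kcal/mol of eight in ten; and the order stands: the lower barrier is the propanoyl member's at M06-2X/def2-TZVP and at ωB97M-V/def2-TZVP.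

How often such an estimate holds was counted on some computed cases of the class; for further cases it may hold less often.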